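`O=[C:7]=[CH:2]Br.O=[C:3]=[CH:1]Br`

In all four members one reactant is the same molecule, `O=C=CBr`, whose terminal carbon C1 bears a bromine and a hydrogen and whose carbonyl carbon C3 is double-bonded to the oxygen. The other ketene is where the members differ: its terminal carbon C2 carries the varied group, and its carbonyl carbon C7 bears only the oxygen. In the bromo member, `O=C=CBr`, that group is a bromine. In the methyl member `C[CH:2]=[C:7]=O`, the ethyl member `CC[CH:2]=[C:7]=O` and the isopropyl member `CC(C)[CH:2]=[C:7]=O` it is a carbon group, joined to C2 through a carbon with three, two or one hydrogens. The varied group thus sits directly on a reacting atom in every member.

Two bonds form, C2-C3 and C7-C1. C2-C7 drops to a single bond, as does C1-C3. The product, drawn for the bromo member as `O=[C:3]1[C@H:2](Br)[C:7](=O)[C@H:1]1Br`, is a four-membered ring with two carbonyl groups.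

From the structures alone one would expect the attack of C2 on C3 to be the decisive event. The forecaster reasoned that a carbon group on C2 would push electron density into the ketene and make C2 a stronger nucleophile toward C3. It reasoned that a bromine on C2 would draw density away from the attacking carbon, so the bromo barrier should exceed the other three. Among the carbon groups, the forecaster expected donation to grow slightly from methyl to ethyl to isopropyl. The forecaster thought that the cost of bringing the larger group close to the partner would grow faster, so the barrier should climb from methyl through ethyl to isopropyl.

Barriers are counted from the separated molecules; unless something else is named they are given in electronic energy, in the gas phase, at ωB97M-V/def2-TZVP//B3LYP-D3(BJ)/def2-SVP. The blind forecast that the barriers would rise in the order the methyl member, the ethyl member, the isopropyl member and the bromo member does not hold: in rising order of the barrier in electronic energy above the separated molecules at ωB97M-V/def2-TZVP//B3LYP-D3(BJ)/def2-SVP in the gas phase: the isopropyl member, 10.9 kcal/mol; the ethyl member, 12.0 kcal/mol, and the methyl member, 12.6 kcal/mol, about the same; the bromo member, 17.0 kcal/mol. The calculation spreads the four members over a range of 6.1 kcal/mol between the lowest and the highest value of the barrier in electronic energy above the separated molecules at ωB97M-V/def2-TZVP//B3LYP-D3(BJ)/def2-SVP in the gas phase in the series. The companion value is a range of 4.9 kcal/mol between the lowest and the highest value of the barrier in electronic energy above the separated molecules at B3LYP-D3(BJ)/def2-SVP in the gas phase in the series.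

Which other quantity changes from member to member along with the barrier? Take the reaction energy first. In rising order of the reaction energy in electronic energy between the separate, relaxed molecules of the two sides at ωB97M-V/def2-TZVP//B3LYP-D3(BJ)/def2-SVP in the gas phase: the isopropyl member, -31.5 kcal/mol, and the bromo member, -31.3 kcal/mol, and the ethyl member, -31.1 kcal/mol, and the methyl member, -31.0 kcal/mol, about the same.

The geometry of the saddle point is the next thing to read, one forming bond at a time. In rising order of the length of C2-C3 at the transition state: the isopropyl member, 1.69 Å, and the ethyl member, 1.70 Å, and the methyl member, 1.71 Å, about the same; the bromo member, 1.81 Å. In rising order of the length of C7-C1 at the transition state: the methyl member, 2.66 Å, and the ethyl member, 2.67 Å, and the isopropyl member, 2.67 Å, about the same; the bromo member, 2.77 Å.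

Bond orders and charges carry the comparison from here. Charges are IAO charges and bond orders are Wiberg bond orders in the IAO basis, at B3LYP-D3(BJ)/def2-SVP. At the transition state of the bromo member, C2-C3 is further along than C7-C1, and the two forming bonds have made 34% of their change in bond order on average at the transition state of the bromo member. The transition state of the bromo member is early. For the three members with a carbon group, the two forming bonds have made 42% of their change in bond order on average at the transition state of the methyl member, the two forming bonds have made 42% of their change in bond order on average at the transition state of the ethyl member, and the two forming bonds have made 42% of their change in bond order on average at the transition state of the isopropyl member. The transition state of the methyl member is central, the transition state of the ethyl member is central, and the transition state of the isopropyl member is central. Within the bond pairs of these three, at the transition state of the methyl member, C7-C1 is less advanced than C2-C3, C2-C3 is further along than C7-C1 at the transition state of the ethyl member, and C2-C3 is further along than C7-C1 at the transition state of the isopropyl member.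

How evenly do the two bonds change? The answer starts from a synchronicity of 0.27 at the transition state of the bromo member. Beside it stand a synchronicity of 0.34 at the transition state of the methyl member, a synchronicity of 0.33 at the transition state of the ethyl member and a synchronicity of 0.32 at the transition state of the isopropyl member.

The charges come next, beginning in the partner, at the carbon that bears the bromine. There the calculation has C1 with a charge of -0.40 e at the transition state of the bromo member, next to C1 with a charge of -0.42 e at the transition state of the methyl member. The carbon that bears the varied group remains. In rising order of the charge on C2 at the transition state: the bromo member, -0.31 e; the ethyl member, -0.22 e, and the isopropyl member, -0.22 e, and the methyl member, -0.22 e, about the same.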